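We put the structure on the board: `C(c1ccccc1)(=O)[O:1][c:5]1ccc([cH:9][c:2]1-[c:4]1[cH:10]c(CC=C)cc[c:7]1[OH:8])CC=C`. We begin at the terminal alkene carbon of an allyl group and walk along it to the benzene ring it sits on, then round that ring through C9 to C2. Beside C2 lies C5, and from C5 the benzoate ester runs out to its own phenyl ring. The remaining bond out of C2 goes to C4, on a further benzene ring with the other allyl group, and this bond, C4-C2, is our moving part. No bond forms or breaks: this is a turn about the bond linking two aromatic rings, through the flat form. We now read the atoms that flank this bond. Around C4-C2, C5 bears an ester oxygen, C9 bears a hydrogen, C7 bears a hydroxy group and C10 bears a hydrogen. The origin of energies and geometries is OrbMol v2, which is a neural network potential.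

The forecaster counted one ortho oxygen substituent on each ring and concluded that the rings would sit strongly twisted at rest. At the start the hydroxyl was pictured leaning across the twisted axis to donate a hydrogen bond to the ester carbonyl, which argued for a twist somewhat short of perpendicular, with both oxygen-bearing edges on the same side. The passage in question looked like the easier of the planar routes, because each oxygen met only a hydrogen. Oxygen substituents are small, the ester could swing its acyl part out of the ring plane, and the hydroxyl could point away from H9, so the clash was judged moderate, with some bending at the inter-ring bond and splaying of the ortho positions. Conjugation across the flat rings was expected to return a little energy. The cost was assigned to steric strain plus the loss of the hydrogen bond, which could not survive with the oxygens on opposite sides. The allyl groups were set aside as remote.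

Now we set the calculation beside that reasoning. The potential imitates ωB97M-V in def2-TZVPD. How far does the bond turn along the path? The twist about C4-C2 is about 55° in the starting form, 5° at the top of the barrier and about 60° in the final form. The guess for the twist at the start, 62°, lay about 7° too wide. We mark the top of the barrier next and draw the rings edge to edge. Which atoms meet there? At the top of the barrier C7 faces C9 and C10 faces C5. The dihedral angle C7-C4-C2-C5 measures 176° at the top of the barrier. We label the contacts on each edge. Where C7 passes C9, O8···H9 closes to 1.97 Å at the top of the barrier. On the edge where C10 faces C5, the closest contact at the top of the barrier is H10···O1 at 2.01 Å. Now we check the frame that carries those contacts. C4-C2 comes to 1.51 Å at the top of the barrier, against 1.48 Å in the starting form and 1.49 Å in the final form. The angle C7-C4-C2 goes from 121° in the starting form to 124° at the top of the barrier and to 121° in the final form. We switch from geometry to the energy scale. The scale is gas-phase electronic energy, from the starting form. The path reaches a saddle point 9.9 kcal/mol above the start. The path began from one initial conformer. We write the verdict beside it. On the barrier the forecaster gave 10.0 kcal/mol, which is 0.1 kcal/mol too high. We finish at the far well. The second minimum sits 1.3 kcal/mol above the first. From there the path faces a return barrier of 8.6 kcal/mol. We close the board with its limit. Only this passage was computed, not the one that brings C7 past C5.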